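`[CH2:7]=[O+:2][O-:4].CO[C:3]1=[CH:8]CCC1=O`

One change only: C3 carries a methoxy group in `CO[C:3]1=[CH:8]CCC1=O` and a methyl group in `C[C:3]1=[CH:8]CCC1=O`, and the rest of the two molecules is identical. C3 also stands next to the ring carbonyl carbon in both. Both meet the same dipole, `C=[O+][O-]`. With labels, the methoxy member runs `[CH2:7]=[O+:2][O-:4].CO[C:3]1=[CH:8]CCC1=O>>CO[C@@:3]12C(=O)CC[C@@H:8]1[O:4][O:2][CH2:7]2`, and the methyl member runs `[CH2:7]=[O+:2][O-:4].C[C:3]1=[CH:8]CCC1=O>>C[C@:3]12C(=O)CC[C@H:8]1[O:4][O:2][CH2:7]2`.

Reading the drawing: two bonds form, C7-C3 and O4-C8. C7-O2 and C3-C8 each drop to a single bond. The varied group sits directly on C3, an atom that gains a bond, and one atom away from C8, the other alkene carbon.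

What is open? Does the barrier move, and in which direction? Does C7-C3 respond to the swap, or O4-C8, or both? What charge does C3 carry at the saddle point? And where does the step end in each member?

Convention for these notes: energies are given in electronic energy at ωB97M-V/def2-TZVP//B3LYP-D3(BJ)/def2-SVP in the gas phase, unless something else is named, and a barrier is counted from the separated molecules. On the barrier, from the methyl member to the methoxy member the barrier in electronic energy above the separated molecules at ωB97M-V/def2-TZVP//B3LYP-D3(BJ)/def2-SVP in the gas phase goes up by 1.9 kcal/mol, from -4.8 kcal/mol to -2.9 kcal/mol.

Now the two transition states, both endo. For reading them, the charges are IAO charges and the bond orders are of Wiberg's kind, in the IAO basis, at B3LYP-D3(BJ)/def2-SVP. Where on the path do they lie? The transition state is early in both members.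

Start with C7-C3, the bond that ends on the carbon bearing the group, and take the charges on the other reacting atoms with it: the two members are about the same in the share of its change in bond order that C7-C3 has made, the charge on C7, the charge on O4 and the charge on C8, all at the transition state.

Next comes the bond at the other alkene carbon: O4-C8 has made 19% of its change in bond order at the transition state of the methyl member, while O4-C8 has made 24% of its change in bond order at the transition state of the methoxy member. How do the two new bonds stand against each other in the methyl member? O4-C8 and C7-C3 are about equally far along at the transition state of the methyl member.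

Back to the atom carrying the group: the charge on C3 at the transition state of the methyl member, -0.08 e, is more negative than that at the transition state of the methoxy member, 0.10 e.

Where does the step end? The reaction energy in electronic energy between the separate, relaxed molecules of the two sides at ωB97M-V/def2-TZVP//B3LYP-D3(BJ)/def2-SVP in the gas phase for the methoxy member, -63.2 kcal/mol, is higher than that for the methyl member, -66.2 kcal/mol.

Final look at the two barriers: the barrier in electronic energy above the separated molecules at B3LYP-D3(BJ)/def2-SVP in the gas phase for the methyl member, -8.0 kcal/mol, and that for the methoxy member, -7.6 kcal/mol, are about the same.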